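Notes to self on this ring opening. The forecaster saw the drawn structures, the bonds that change, the method and the medium, and what was being asked. It saw no energy, no distance and no bond order.

What the drawing shows: `[H]/N=[C:1]1/N=[C:3](C)[N@@H+:7]([CH3:2])[N-:9]1>>[H]/N=[C:1](N=[C:3](C)[CH3:2])\[N:9]=[N:7]/[H]`. The reactant `[H]/N=[C:1]1/N=[C:3](C)[N@@H+:7]([CH3:2])[N-:9]1` is a five-membered ring. N7 carries a formal positive charge, a hydrogen and the methyl carbon C2. Its ring neighbour N9 carries the formal negative charge. C3 is the other ring neighbour of N7 and bears a methyl group of its own. Between the two drawings C2-N7 breaks, C3-N7 breaks and C2-C3 forms. The product `[H]/[N:7]=[N:9]\[C:1](N=[C:3](C)[CH3:2])=N/[H]` is an open chain without formal charges, and in it C3 bears two methyl groups. The reacting atoms C2, C3 and N7 make a ring of three at the saddle point.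

Now the forecast. The forecaster reasoned that the methyl group would have to bridge N7 and C3 in a three-centre arrangement. It reasoned that the bond being bridged would itself be stretching apart. The forecaster judged methyl to be a poor migrating group, and it thought that no neighbouring lone pair would help at the carbon side. A high barrier was therefore expected, even though the forecaster thought the loss of both charges should favour the product side. On the position of the saddle point, the forecaster argued that a favourable reaction energy should pull it toward the reactant, but that the methyl group would need to move a good deal before it could bond to C3. It concluded that the two effects would balance into a central transition state. The forecaster pictured C2-C3 as still long there. The ring bond C3-N7 was expected to be stretched and partly broken, with enough bonding left that the methyl group would stay within reach of both centres.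

Geometry comes next. At the saddle point the calculation gives 2.01 Å for C2-N7 and 2.41 Å for C3-N7 and 2.27 Å for C2-C3 at the transition state. On the two bonds that break: C2-N7 at the transition state, 2.01 Å, is shorter than C3-N7, 2.41 Å.

To put bonding numbers on this I need the convention: the charges are IAO charges and the bond orders are of Wiberg's kind, in the IAO basis, at B3LYP-D3(BJ)/def2-SVP on the data set's geometries. For the three-membered arrangement the calculation gives a C2-N7 bond order of 0.47 at the transition state, a C3-N7 bond order of 0.14 and a C2-C3 bond order of 0.34. As shares of each bond's change: C2-N7 has made 50% of its change in bond order, C3-N7 has made 85% of its change in bond order, and C2-C3 has made 34% of its change in bond order. The ring bond against each of the other two: at the transition state, C2-N7 is less advanced than C3-N7, and at the transition state, C2-C3 is less advanced than C3-N7. As an overall figure, on average the three forming and breaking bonds stand at 56% of their change in bond order at the transition state. The nitrogen pair is worth noting too, where the calculation gives an N9-N7 bond order of 1.55.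

Then the energies, and the convention for them: barriers are counted from the reactant as the data set optimised it on its own; unless something else is named they are given in electronic energy, in the gas phase, at B3LYP-D3/TZVP. The RGD1 data set gives the energies, at B3LYP-D3/TZVP; ours, on the set's geometries, are the bond orders and charges, at B3LYP-D3(BJ)/def2-SVP; the set assigned the saddle point to this reaction with a trained classifier, and it reports no path followed from it at a DFT level. The data set lists this step in the opposite direction: the side told here as the reactant is the one that it lists as the product, and the barrier told here is counted from the data set's own energies of the saddle point and of that side.

For the height of the saddle point the calculation gives a barrier in electronic energy at B3LYP-D3/TZVP in the gas phase (above the reactant as the data set optimised it on its own) that comes to 65.5 kcal/mol. For the balance between the two sides it gives a reaction energy in electronic energy at B3LYP-D3/TZVP in the gas phase (between the molecules of the two sides, each as the data set optimised it on its own) that comes to -13.8 kcal/mol. For the way back it gives a 79.3 kcal/mol reverse barrier in electronic energy at B3LYP-D3/TZVP in the gas phase (above the product as the data set optimised it on its own).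

Item by item, then. On the barrier: the blind forecast of 45.0 kcal/mol for the barrier in electronic energy at B3LYP-D3/TZVP in the gas phase (above the reactant as the data set optimised it on its own) lies 20.5 kcal/mol under the calculated value. On the ring bond: the blind forecast of 1.90 Å for C3-N7 at the transition state is 0.51 Å shorter than the calculated value. On the new carbon-carbon bond: the forecast of 2.10 Å for C2-C3 is 0.17 Å shorter than the calculated value. On the position of the saddle point: the blind forecast that the transition state would be central holds: the transition state is central.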